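Start with the drawing, where `CCC=[N+]=[N-]` meets `C#CC(C)C`, and the labelled reaction reads `CC[CH:8]=[N+:7]=[N-:3].CC(C)[C:2]#[CH:6]>>CC[C@H:8]1[N:7]=[N:3][C:2](C(C)C)=[CH:6]1`. On the diazo compound, C8 carries the ethyl group and one hydrogen, while N3 is the bare nitrogen end. On the alkyne, C6 carries a hydrogen and nothing else, and C2 carries the group that varies: isopropyl in this member, methyl in the other, whose alkyne is `[CH:6]#[C:2]C`. Two bonds form, C8-C6 and N3-C2, and a ring of five atoms closes. The alkyne's C6-C2 ends up as the ring's double bond, and C8-N7 drops to a single bond. The one change sits directly on C2, an atom that gains a bond.

The forecaster reasoned that both alkyl groups would behave alike electronically and that any difference would come from contact at C2. The forecaster judged that the branched isopropyl group would reach closer to the incoming N3 than methyl and that this contact would cost energy in the transition state. The forecaster concluded that the methyl member would have the lower barrier and guessed a size for the gap.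

What follows is electronic energy at ωB97M-V/def2-TZVP on geometries from B3LYP-D3(BJ)/def2-SVP in the gas phase, with each barrier counted from the separated molecules, wherever nothing else is named. The blind forecast that the methyl member would have the lower barrier does not hold: the barrier in electronic energy above the separated molecules at ωB97M-V/def2-TZVP//B3LYP-D3(BJ)/def2-SVP in the gas phase for the isopropyl member, 13.9 kcal/mol, is lower than that for the methyl member, 15.3 kcal/mol. On the size of the gap, the blind forecast of 1.2 kcal/mol for the gap by which the methyl member would lie below the other, both barriers taken in electronic energy above the separated molecules at ωB97M-V/def2-TZVP//B3LYP-D3(BJ)/def2-SVP in the gas phase, came out 2.6 kcal/mol too large. Member against member, the calculation finds that the barrier in electronic energy above the separated molecules at ωB97M-V/def2-TZVP//B3LYP-D3(BJ)/def2-SVP in the gas phase of the isopropyl member lies 1.4 kcal/mol below that of the methyl member.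

Now the two transition states, where the reacting atoms form a ring of five atoms in each member. The bond orders are of Wiberg's kind, in the IAO basis, at B3LYP-D3(BJ)/def2-SVP. The bond to ask about is N3-C2, at the atom that carries the group, and then C8-C6 at the other end of the ring. The two members are about the same in the C8-C6 distance, the N3-C2 distance, the share of its change in bond order that C8-C6 has made and the share of its change in bond order that N3-C2 has made, all at the transition state. Along the path, the transition state is early in both members.

Each step ends at its ring product, `CC[C@@H]1C=C(C(C)C)N=N1` for isopropyl and `CC[C@@H]1C=C(C)N=N1` for methyl. For these two end points, the reaction energy in electronic energy between the separate, relaxed molecules of the two sides at ωB97M-V/def2-TZVP//B3LYP-D3(BJ)/def2-SVP in the gas phase for the isopropyl member, -60.0 kcal/mol, is lower than that for the methyl member, -58.9 kcal/mol. Last come the barriers from the method that made the geometries: the barrier in electronic energy above the separated molecules at B3LYP-D3(BJ)/def2-SVP in the gas phase for the methyl member, 11.9 kcal/mol, is higher than that for the isopropyl member, 10.4 kcal/mol.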